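`CC[B:8](CC)[CH2:4]/[CH:6]=[CH:3]/OC>>CC[B:8](CC)[C@@H:3](OC)[CH:6]=[CH2:4]`

`CC[B:8](CC)[CH2:4]/[CH:6]=[CH:3]/OC(F)(F)F>>CC[B:8](CC)[C@@H:3](OC(F)(F)F)[CH:6]=[CH2:4]`

One class holds both reactions shown: taken from left to right as drawn, either one is a 1,3-borotropic shift of an allylboron compound.

The two structures differ in one place: the methoxy member carries a methoxy group where the trifluoromethoxy member carries a trifluoromethoxy group, with three fluorine atoms standing in place of the three hydrogen atoms of the methyl end. On the left-hand side of each reaction stands an allylboron compound: B8, bearing two ethyl groups, is bound to the methylene carbon C4, C4 is bound to C6, and a double bond joins C6 to C3, the carbon that bears the changed group. On the right-hand side stands a second allylboron compound: B8 is bound to C3, a stereocentre as drawn, and C6 and C4 form a vinyl group with C4 at its end. The right-hand side has the bond B8-C3, which the left-hand side lacks, and the bond B8-C4 is gone. C4-C6 rises to a double bond, and C6-C3 drops to a single bond. The changed group sits on C3 on both sides, an atom whose bonds change: on the left-hand side C3 is an end of the double bond, and on the right-hand side it holds B8 as well. The group is attached through its oxygen, which stands between C3 and the methyl or trifluoromethyl end, where the two members differ.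

For both members the reaction energy is taken between the reactant and the product, each at its lowest located minimum, right-hand side less left-hand side; a difference of 1.0 kcal/mol or less is too close to call; above that, the lower reaction energy is the more negative or less positive one; structures are not part of the comparison: reactants and products are those optimised at B3LYP-D3(BJ)/def2-SVP for both levels; only the level changes; the reaction energies stay electronic and in the gas phase.

The reaction energies at M06-2X/def2-TZVP are 6.5 kcal/mol (the methoxy member) and 0.5 kcal/mol (the trifluoromethoxy member); the difference comes to 6.0 kcal/mol, and the lower value belongs to the trifluoromethoxy member.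

At ωB97M-V/def2-TZVP, 6.0 kcal/mol is computed as the reaction energy of the methoxy member, 0.1 kcal/mol as that of the trifluoromethoxy member; the difference comes to 5.9 kcal/mol, and the lower value belongs to the trifluoromethoxy member.

The difference, the trifluoromethoxy member's reaction energy less the methoxy member's, is what a formal exchange would cost or give: the trifluoromethoxy member's reaction forwards together with the methoxy member's backwards.

The shifts from M06-2X/def2-TZVP to ωB97M-V/def2-TZVP are -0.5 kcal/mol (the methoxy member) and -0.4 kcal/mol (the trifluoromethoxy member); the difference was -6.0 kcal/mol and becomes -5.9 kcal/mol: a change of 0.1 kcal/mol.

For this class the count runs over 130 pairs, which draw on 95 reactions: a pair's difference changes by a median of 0.6 kcal/mol, against 0.4 kcal/mol for a reaction energy alone, both as sizes; in eight pairs out of ten the change is 1.0 kcal/mol or less; 99 pairs can be ranked at M06-2X/def2-TZVP, and at ωB97M-V/def2-TZVP the ranking is unchanged in 95, reversed in none and lost, as too close, in 4; this pair was itself counted for the class.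

If a further pair from the class is to be judged, the difference at M06-2X/def2-TZVP is kept as the estimate at ωB97M-V/def2-TZVP, with 1.0 kcal/mol either way covering eight cases out of ten; in 95 of the 99 ranked pairs the lower member stays the same; here the difference is no steadier than a single reaction energy, whose median shift is 0.4 kcal/mol against 0.6 kcal/mol; the 1.0 kcal/mol reflects how the differences scatter, not how accurate either level is.

This pair's own difference changes by 0.1 kcal/mol between the two settings, within the rule's 1.0 kcal/mol; the trifluoromethoxy member stays the lower member, at M06-2X/def2-TZVP and at ωB97M-V/def2-TZVP.

How often such an estimate holds was counted on some computed cases of the class; for further cases it may hold less often.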